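One bond has to form and one has to break in `CC[S@:7](=O)[O:1][CH2:5][C:2]#[C:6]c1cccc(C#N)c1>>CC[S:7](=O)(=[O:1])[C:6](c1cccc(C#N)c1)=[C:2]=[CH2:5]`: C6-S7 forms and C5-O1 breaks. In the reactant, S7 carries an ethyl group and a doubly bonded oxygen, and O1 links S7 to the methylene carbon C5. C5 is joined to C2, C2 is triply bonded to C6, and C6 bears the aryl ring with its cyano group. In the product, S7 is bound to C6 and to two doubly bonded oxygens, one of them O1, and C6, C2 and C5 make up an allene. As drawn, C2-C5 rises to a double bond, O1-S7 rises to a double bond, and C6-C2 drops to a double bond. At the transition state the reacting atoms form a ring of five atoms: S7, O1, C5, C2 and C6.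

The step drawn here, read from left to right, is a [2,3] rearrangement of a propargyl sulfinate to an allenyl sulfone.

How high is the saddle point of this step? Does it have one height or several, and what does each value refer to? A height needs a convention. Here the level is ωB97M-V/def2-TZVP//B3LYP-D3(BJ)/def2-SVP in the gas phase, energies are told in electronic energy and a barrier is measured from the reactant at its lowest located minimum, save where something else is named. On that convention the calculation finds a barrier of 27.9 kcal/mol in electronic energy above the reactant at its lowest located minimum at ωB97M-V/def2-TZVP//B3LYP-D3(BJ)/def2-SVP in the gas phase. This is the bare value, and the corrections start from it.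

The first correction leaves a barrier of 27.3 kcal/mol in electronic energy with zero-point energy above the reactant at its lowest located minimum at ωB97M-V/def2-TZVP//B3LYP-D3(BJ)/def2-SVP in the gas phase. The barrier, counted from the reactant at its lowest located minimum, moves by 0.6 kcal/mol when electronic energy with zero-point energy takes the place of electronic energy at B3LYP-D3(BJ)/def2-SVP in the gas phase: the two values count as about the same. Thermal terms then bring a barrier of 26.6 kcal/mol in enthalpy above the reactant at its lowest located minimum at ωB97M-V/def2-TZVP//B3LYP-D3(BJ)/def2-SVP in the gas phase. The passage to free energy gives a barrier of 30.5 kcal/mol in free energy (harmonic, 1 atm) above the reactant at its lowest located minimum at ωB97M-V/def2-TZVP//B3LYP-D3(BJ)/def2-SVP in the gas phase.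

The treatment of low modes after Grimme gives each vibration an entropy between that of a harmonic oscillator and that of a free rotor, closer to the rotor the softer the vibration, while zero-point energy and enthalpy stay harmonic. That treatment returns a barrier of 29.0 kcal/mol in free energy (low modes after Grimme, 1 atm) above the reactant at its lowest located minimum at ωB97M-V/def2-TZVP//B3LYP-D3(BJ)/def2-SVP in the gas phase. The barrier, counted from the reactant at its lowest located minimum, rises by 1.1 kcal/mol when free energy (low modes after Grimme, 1 atm) takes the place of electronic energy at B3LYP-D3(BJ)/def2-SVP in the gas phase.

The standard state comes last. In the other standard state the harmonic treatment gives a barrier of 30.5 kcal/mol in free energy (harmonic, 1 M) above the reactant at its lowest located minimum at ωB97M-V/def2-TZVP//B3LYP-D3(BJ)/def2-SVP in the gas phase, and the treatment after Grimme gives a barrier of 29.0 kcal/mol in free energy (low modes after Grimme, 1 M) above the reactant at its lowest located minimum at ωB97M-V/def2-TZVP//B3LYP-D3(BJ)/def2-SVP in the gas phase.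

Where does the step lead? The step shows a 0.4 kcal/mol reaction energy in electronic energy between the minima at the two ends of the path at B3LYP-D3(BJ)/def2-SVP in the gas phase. The step has a -13.1 kcal/mol reaction energy in electronic energy between the minima at the two ends of the path at ωB97M-V/def2-TZVP//B3LYP-D3(BJ)/def2-SVP in the gas phase.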